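In `F[C@@H:5]1[CH2:1][C@H:11]2[CH:4]=[CH:3][C@@H:2]1[CH:7]=[CH:6]2>>F[CH:5]=[CH2:1].[cH:11]1[cH:4][cH:3][cH:2][cH:7][cH:6]1` two bonds have to break, C11-C1 and C2-C5, and no new connection between atoms has to be made. C11 and C2 stand opposite each other in the six-membered ring of C11, C4, C3, C2, C7 and C6, and each carries one end of the two-carbon bridge C1-C5. That bridge bears the fluorine on C5. It leaves as `[CH2:1]=[CH:5]F`, and C5-C1 rises to a double bond. The six ring atoms stay joined to one another and end as `[cH:11]1[cH:4][cH:3][cH:2][cH:7][cH:6]1`. C11-C4, C11-C6, C3-C2 and C2-C7, all drawn single in `F[C@@H]1C[C@H]2C=C[C@@H]1C=C2`, gain double-bond character. The step drawn here, read from left to right, is a retro-Diels-Alder loss of an alkene from a bicyclooctadiene to an arene.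

The saddle point of this step and the minima on both sides were optimised at B3LYP-D3(BJ)/def2-SVP in the gas phase. B3LYP/6-31G(d) and M06-2X/6-311+G(d,p) enter as single points on those geometries. Does the barrier at each single-point level stand apart from the barrier at the geometry's own level, in which direction, and by how much? And does the reaction energy keep its sign at all three levels? Barriers are counted from the reactant at its lowest located minimum; unless something else is named they are given in electronic energy, in the gas phase, at B3LYP-D3(BJ)/def2-SVP.

The single points are taken one at a time. Set against B3LYP-D3(BJ)/def2-SVP, B3LYP/6-31G(d)//B3LYP-D3(BJ)/def2-SVP moves the barrier, counted from the reactant at its lowest located minimum, by 1.0 kcal/mol, which counts as about the same, both in electronic energy in the gas phase. For the second single-point level, set against B3LYP-D3(BJ)/def2-SVP, M06-2X/6-311+G(d,p)//B3LYP-D3(BJ)/def2-SVP raises the barrier, counted from the reactant at its lowest located minimum, by 4.8 kcal/mol, both in electronic energy in the gas phase. For the passage from `F[C@@H]1C[C@H]2C=C[C@@H]1C=C2` to the two products, the barrier in electronic energy above the reactant at its lowest located minimum in the gas phase, always with the saddle point and the minima on both sides as optimised at B3LYP-D3(BJ)/def2-SVP, comes to 31.6 kcal/mol at B3LYP-D3(BJ)/def2-SVP, 32.6 kcal/mol at B3LYP/6-31G(d) and 36.4 kcal/mol at M06-2X/6-311+G(d,p).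

The remaining question concerns the energy between the two sides of the drawn reaction. The calculation has a reaction energy in electronic energy between the separate, relaxed molecules of the two sides at B3LYP-D3(BJ)/def2-SVP in the gas phase that comes to -3.4 kcal/mol. The first single-point level gives a reaction energy in electronic energy between the separate, relaxed molecules of the two sides at B3LYP/6-31G(d)//B3LYP-D3(BJ)/def2-SVP in the gas phase that comes to -10.3 kcal/mol. For the second there is a reaction energy in electronic energy between the separate, relaxed molecules of the two sides at M06-2X/6-311+G(d,p)//B3LYP-D3(BJ)/def2-SVP in the gas phase that comes to 0.9 kcal/mol.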